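`[H]/N=[C:2](CC(=O)O)\[C:4](=[N:5]\[H])[NH2:6]`

Look at the bonds you have to make and break. C2-N5 forms, and C4-C2 breaks. You can read both off the labelled reaction, `[H]/N=[C:2](CC(=O)O)\[C:4](=[N:5]\[H])[NH2:6]>>[H]/N=[C:2](/CC(=O)O)[NH:5][C-:4]=[NH2+:6]`.

What does the reactant `[H]/N=[C:2](CC(=O)O)\[C:4](=[N:5]\[H])[NH2:6]` look like around these atoms? C4 is bonded to C2, carries the imine nitrogen N5 through a double bond, and holds the amino nitrogen N6. C2 has an imine nitrogen of its own and the methylene group that leads to the carboxylic acid.

And the product `[H]/N=[C:2](/CC(=O)O)[NH:5][C-:4]=[NH2+:6]`? Here N5 stands between C2 and C4, and C4 is bonded only to its two nitrogen atoms. As drawn, C4 has a negative formal charge and N6 a positive one. C4-N5 drops to a single bond, and C4-N6 rises to a double bond. The acid side chain stays untouched on C2.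

Which atoms close up at the saddle point? C2, C4 and N5 form a three-membered ring there, while the changing bond to N6 lies outside that ring.

You now need an energy, and with it a convention: energies are given in electronic energy at B3LYP-D3(BJ)/def2-SVP in the gas phase, unless something else is named, and a barrier is counted from the minimum at the reactant end of the path. The saddle point and the minima on both sides were optimised at B3LYP-D3(BJ)/def2-SVP, and every other level is a single point on those geometries.

How high is the climb at the geometry's own level? The calculation finds a 63.5 kcal/mol barrier in electronic energy above the minimum at the reactant end of the path at B3LYP-D3(BJ)/def2-SVP in the gas phase. What is left at the product end? There you get a reaction energy in electronic energy between the minima at the two ends of the path at B3LYP-D3(BJ)/def2-SVP in the gas phase that comes to 21.0 kcal/mol.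

What do you find with the dispersion term left out? The single points yield a 62.6 kcal/mol barrier in electronic energy above the minimum at the reactant end of the path at B3LYP/def2-SVP//B3LYP-D3(BJ)/def2-SVP in the gas phase. Set against the starting level, going from B3LYP-D3(BJ)/def2-SVP to B3LYP/def2-SVP//B3LYP-D3(BJ)/def2-SVP, in electronic energy in the gas phase, moves the barrier, counted from the minimum at the reactant end of the path, by 0.9 kcal/mol, which counts as about the same.

Next, take the first of the two levels with the triple-zeta basis set. It returns a 63.3 kcal/mol barrier in electronic energy above the minimum at the reactant end of the path at M06-2X/def2-TZVP//B3LYP-D3(BJ)/def2-SVP in the gas phase. For the shift, going from B3LYP-D3(BJ)/def2-SVP to M06-2X/def2-TZVP//B3LYP-D3(BJ)/def2-SVP, in electronic energy in the gas phase, moves the barrier, counted from the minimum at the reactant end of the path, by 0.2 kcal/mol, which counts as about the same.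

One level remains. For it you have a 64.6 kcal/mol barrier in electronic energy above the minimum at the reactant end of the path at ωB97M-V/def2-TZVP//B3LYP-D3(BJ)/def2-SVP in the gas phase. As for the shift, going from B3LYP-D3(BJ)/def2-SVP to ωB97M-V/def2-TZVP//B3LYP-D3(BJ)/def2-SVP, in electronic energy in the gas phase, raises the barrier, counted from the minimum at the reactant end of the path, by 1.2 kcal/mol.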